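`CCC[CH2:9][C:5]Cl`

The bond H9-C5 has to be made and the bond H9-C9 has to be broken in `CCC[CH2:9][C:5]Cl>>CCC/[CH:9]=[CH:5]\Cl`: what is this step, and how high is its barrier?

As drawn, from left to right, this step is a 1,2-shift of hydrogen in a singlet carbene.

The reactant is `CCC[CH2:9][C:5]Cl`, an unbranched chain of five carbon atoms. Its end atom, C5, is the carbene carbon. C5 carries a chlorine atom and is bonded to C9, and these two neighbours are all that it has; it bears no hydrogen. C9 is the adjacent methylene carbon, with four neighbours: C5, a propyl chain, H9 and a second hydrogen atom.

H9 is the hydrogen that changes partners. It starts on C9 and ends on C5, one atom along the chain, so H9-C9 breaks and H9-C5 forms. The bond that joins the two reacting carbon atoms stays in place throughout, and C9-C5 rises to a double bond. That makes three bonds that change, and all of them lie at H9, C5 and C9. The carbon-chlorine bond is absent from these changes, and so are the second hydrogen on C9 and the three carbon atoms of the propyl chain.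

The product is `CCC/[CH:9]=[CH:5]\Cl`. What is new in it is the double bond C9-C5 and the hydrogen on C5: C5 now bears the chlorine atom and the former H9, C9 bears one hydrogen and the propyl chain, and the drawing places the propyl chain and the chlorine atom cis across the double bond.

The geometries come from B3LYP-D3(BJ)/def2-SVP; the barriers, electronic energies in the gas phase, count from the reactant at its lowest located minimum. +0.3 kcal/mol: by so much this step's barrier moves from B3LYP-D3(BJ)/def2-SVP, 8.5 kcal/mol, to B3LYP-D3(BJ)/def2-TZVP, 8.8 kcal/mol. Its class, 117 steps computed alike, has a median of +1.0 kcal/mol for that change, with eight of ten from +0.3 kcal/mol to +1.8 kcal/mol: this step lies at the lower edge of that span. The barrier at B3LYP-D3(BJ)/def2-SVP with the class's median added came within 0.8 kcal/mol of the barrier at B3LYP-D3(BJ)/def2-TZVP in eight of ten or more of these steps: allow for as much on a next step of the class. On this step itself 8.5 kcal/mol with the median added gives 9.5 kcal/mol, 0.7 kcal/mol from the 8.8 kcal/mol at B3LYP-D3(BJ)/def2-TZVP: within that allowance; with nothing added the two barriers lie 0.3 kcal/mol apart; this step is itself among the 117 steps counted.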